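Two bonds to make in `CS(=O)(=O)[N:5]=[N+:2]=[N-:4].O=C1CCC[CH:1]=[CH:7]1>>CS(=O)(=O)[N:5]1[N:2]=[N:4][C@@H:7]2C(=O)CCC[C@H:1]12`: N5-C1 and N4-C7. Nothing drawn here breaks outright. C1-C7 drops to a single bond, and N5-N2 drops to a single bond.

Reading the partners: N5 is the azide nitrogen that carries the methylsulfonyl group, N4 is the terminal nitrogen, and N2 stands between them. C1 and C7 are the alkene carbons of the six-membered ring ketone. C7 is bonded to the carbonyl carbon, and C1 to a ring methylene. So the nitrogen with the sulfonyl group ends up on the alkene carbon away from the carbonyl, and the terminal nitrogen ends up on the one next to it.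

As drawn, from left to right, this step is a 1,3-dipolar cycloaddition of an azide to an alkene.

The saddle point and the minima on both sides were optimised at B3LYP-D3(BJ)/def2-SVP, and every other level in these notes is a single point on those geometries. At the saddle point the reacting atoms form a ring of five atoms. Open questions: how high is the barrier at each level? How far does the number differ from level to level? What is the energy of the whole step?

The setting, unless another is named: electronic energy, B3LYP-D3(BJ)/def2-SVP, the gas phase, with a barrier measured from the separated molecules.

Shifts first, one functional after another: B3LYP/6-31G(d), then M06-2X/def2-TZVP, then ωB97X-D/def2-TZVP. What does the first of these do to the barrier? Computed on those geometries, in electronic energy in the gas phase, the change from B3LYP-D3(BJ)/def2-SVP to B3LYP/6-31G(d)//B3LYP-D3(BJ)/def2-SVP raises the barrier, counted from the separated molecules, by 9.7 kcal/mol. Moving to the second, in electronic energy in the gas phase, the change from B3LYP-D3(BJ)/def2-SVP to M06-2X/def2-TZVP//B3LYP-D3(BJ)/def2-SVP raises the barrier, counted from the separated molecules, by 10.7 kcal/mol. And for the third, in electronic energy in the gas phase, the change from B3LYP-D3(BJ)/def2-SVP to ωB97X-D/def2-TZVP//B3LYP-D3(BJ)/def2-SVP raises the barrier, counted from the separated molecules, by 10.5 kcal/mol.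

Now the barriers themselves, in the same order, behind the geometry's own level. With the saddle point and the minima on both sides kept as optimised at B3LYP-D3(BJ)/def2-SVP, the barrier in electronic energy above the separated molecules in the gas phase comes to 9.6 kcal/mol at B3LYP-D3(BJ)/def2-SVP, 19.3 kcal/mol at B3LYP/6-31G(d), 20.3 kcal/mol at M06-2X/def2-TZVP and 20.1 kcal/mol at ωB97X-D/def2-TZVP.

Last item for these notes: the energy between the two separated reactants and the product, level by level. The geometry's own level comes first, and the calculation has a -23.3 kcal/mol reaction energy in electronic energy between the separate, relaxed molecules of the two sides at B3LYP-D3(BJ)/def2-SVP in the gas phase. Next in the same order stands a -13.1 kcal/mol reaction energy in electronic energy between the separate, relaxed molecules of the two sides at B3LYP/6-31G(d)//B3LYP-D3(BJ)/def2-SVP in the gas phase. Then come a -21.1 kcal/mol reaction energy in electronic energy between the separate, relaxed molecules of the two sides at M06-2X/def2-TZVP//B3LYP-D3(BJ)/def2-SVP in the gas phase and a -20.9 kcal/mol reaction energy in electronic energy between the separate, relaxed molecules of the two sides at ωB97X-D/def2-TZVP//B3LYP-D3(BJ)/def2-SVP in the gas phase.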